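The forecaster thought first of a six-membered shift in which an allyl vinyl ether would become an unsaturated aldehyde. The starting ether is `[CH2:2]=[CH:3][O:7][CH2:1]/[CH:8]=[CH:5]\C(C)(C)C` and the product is `[CH2:1]=[CH:8][C@@H:5]([CH2:2][CH:3]=[O:7])C(C)(C)C`. As drawn, O7-C1 breaks and C2-C5 forms. C3-O7 rises to a double bond and so does C1-C8, while C2-C3 drops to a single bond and C8-C5 does likewise. The tert-butyl group stands on C5, and the alkene between C5 and C8 is cis. The six reacting atoms make up the ring of the transition state, and the shape asked about is the boat.

How high would the climb be? The forecaster reasoned that a boat should cost extra over a chair through eclipsing along the forming ring. It reasoned further that the tert-butyl group would be brought close to the vinyl ether part. A group of that size on the carbon that takes the new bond was expected to add to the barrier again. From a plain chair value for a simple ether of this kind the forecaster argued its way upward to its guess.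

How long would the two changing bonds be at the saddle point? The forecaster pictured a somewhat dissociative arrangement, in which the carbon-oxygen bond would already be stretched and the new carbon-carbon bond would still be long. The tert-butyl group on C5 was expected to lengthen the forming bond further, and the forecaster thought that a boat would open the geometry again.

Where along the path would the saddle point lie? The forecaster reasoned that the aldehyde should be the more stable end, since a carbon-oxygen double bond would replace a carbon-carbon one. That argument should pull the saddle point toward the reactant side. Against it the forecaster pictured both bonds about midway in their change, and its guess was a central transition state.

Now the geometry of the optimised saddle point, beginning with the new carbon-carbon bond. The boat structure has C2-C5 measuring 2.51 Å at the transition state, against C2-C5 measuring 1.54 Å at the product end of the path. The blind forecast of 2.30 Å for C2-C5 at the transition state was 0.21 Å too short.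

The ether bond comes next. It starts with O7-C1 measuring 1.42 Å at the reactant end of the path, and the saddle point shows O7-C1 measuring 2.00 Å at the transition state. On this distance, the forecast of 1.90 Å for O7-C1 was 0.10 Å too short, which counts as a hit.

How far has each bond come? A word on terms: by bond order is meant the Wiberg bond order in the IAO basis, by charge the IAO charge, at B3LYP-D3(BJ)/def2-SVP. By that count O7-C1 stands at 61% of its change in bond order at the transition state, and C2-C5 stands at 26% of its change in bond order. C2-C5 has thus come less far than in the forecaster's picture of both bonds about midway. As for the sequence, along the path C2-C5 lags behind O7-C1, and the path has a single stage. The four bonds that only change their order can be read around the ring at the same point. The calculation finds C3-O7 with a bond order of 1.42 at the transition state and C1-C8 with a bond order of 1.43. Beside them stand C2-C3 with a bond order of 1.53 and C8-C5 with a bond order of 1.50.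

Do the charges at the two ends of the breaking bond move? The oxygen goes from O7 with a charge of -0.33 e at the reactant end of the path to O7 with a charge of -0.43 e at the transition state. Its carbon partner goes from C1 with a charge of -0.04 e at the reactant end of the path to C1 with a charge of -0.13 e at the transition state.

The place of the saddle point on the path is the next question. Over both bonds, the two forming and breaking bonds have made 43% of their change in bond order on average. With regard to that place, the blind forecast that the transition state would be central holds: the saddle point is central.

The energies remain, and they need a convention: what follows is electronic energy at M06-2X/def2-TZVP on geometries from B3LYP-D3(BJ)/def2-SVP in the gas phase wherever nothing else is named, with each barrier counted from the minimum at the reactant end of the path. The two ends of the path are separated by a -16.0 kcal/mol reaction energy in electronic energy between the minima at the two ends of the path at M06-2X/def2-TZVP//B3LYP-D3(BJ)/def2-SVP in the gas phase. The way over the boat saddle point costs a barrier of 41.0 kcal/mol in electronic energy above the minimum at the reactant end of the path at M06-2X/def2-TZVP//B3LYP-D3(BJ)/def2-SVP in the gas phase. The blind forecast of 35.0 kcal/mol for the barrier in electronic energy above the minimum at the reactant end of the path at M06-2X/def2-TZVP//B3LYP-D3(BJ)/def2-SVP in the gas phase was 6.0 kcal/mol too low.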